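What happens to the bonds in `Clc1cccc(-c2cc[n:6]cc2)c1.C[C:3](=[O:8])[O:7][OH:5]>>Clc1cccc(-c2cc[n+:6]([O-:5])cc2)c1.C[C:3]([OH:8])=[O:7]`, and what barrier does the calculation find for it?

N6-O5 and H5-O8 have to be made, and O5-H5 and O5-O7 have to be broken. The step drawn here, read from left to right, is an oxidation of a pyridine at nitrogen to its N-oxide by a peracid. The pyridine is a six-membered ring with one nitrogen, N6, whose two neighbours are ring carbons. On the ring carbon para to N6 sits a phenyl ring, and that phenyl ring carries a chlorine at a meta position. The peracid is peracetic acid. Its carbon C3 bears a methyl group, a double bond to O8 and a single bond to O7. O7 is joined to O5, and O5 ends in H5. Now follow the atoms that change partners. O5 passes from O7 to N6, and H5 passes from O5 to O8. In the first product, N6 carries O5 through a single bond, with a formal positive charge on N6 and a formal negative charge on O5. The second product is acetic acid. C3-O8 drops to a single bond, and O7-C3 rises to a double bond. O8 is now the hydroxyl oxygen, carrying the former H5, and O7 is the carbonyl oxygen on C3, which still bears its methyl group.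

Every barrier is taken from the separated molecules; every structure stays as optimised in the gas phase; a solvent model changes the energy alone; all barriers rest on electronic energies from B3LYP-D3(BJ)/def2-SVP. This step's barrier stands at 12.5 kcal/mol in the gas phase and at 9.8 kcal/mol in a conductor-like polarizable continuum model of toluene, a shift of -2.7 kcal/mol with the change of medium. Taking the 57 counted steps of the class together, the median of the shifts is -2.4 kcal/mol, and -2.8 kcal/mol to -1.7 kcal/mol is the span of eight in ten; this step is one of the counted; it lies within that span. With a further step of the class in view, take 2.4 kcal/mol off the value in the gas phase, and the result estimates that step's barrier in the conductor-like model of toluene; that estimate has a margin of 0.7 kcal/mol, the farthest that the span runs from its median; such a margin leaves the continuum model's own error aside. Carried out on this step, the rule gives 12.5 kcal/mol less 2.4 kcal/mol, that is 10.1 kcal/mol, and the calculation in the conductor-like model of toluene has 9.8 kcal/mol; the gap, 0.3 kcal/mol, lies inside the margin; had nothing been taken off, 2.7 kcal/mol would lie between the two.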